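The bonds to be made and broken are read from the drawing `C[C@@H:5]1[S:4][CH:8]=[C:6]1c1cccnc1>>C/[CH:5]=[C:6](\c1cccnc1)[CH:8]=[S:4]`. The step drawn here, read from left to right, is a four-electron ring opening of a 2H-thiete. S4-C5 breaks, and no bond forms between atoms that stood apart in the reactant. The reactant `C[C@@H:5]1[S:4][CH:8]=[C:6]1c1cccnc1` has a four-membered ring of S4, C5, C6 and C8, with a carbon-carbon double bond between C6 and C8. C5 is a stereocentre, bearing a methyl group and a hydrogen. C6 bears a pyridine ring, attached through a carbon that is separated from the ring nitrogen by one further carbon. C8 bears a hydrogen. The product `C/[CH:5]=[C:6](/[CH:8]=[S:4])c1cccnc1` is an open-chain thioaldehyde, with S4 as its terminal atom and C8 as its thioaldehyde carbon. S4-C8 rises to a double bond. C6-C5 rises to a double bond. C8-C6 drops to a single bond. Across the C6-C5 double bond of the product, the methyl group on C5 is drawn cis to the pyridine ring on C6, and the hydrogen on C5 is drawn cis to C8. Each barrier stands above the reactant at its lowest located minimum; barriers are told in electronic energy, at B3LYP-D3(BJ)/def2-SVP; the structures are the gas-phase ones throughout, and a solvent model is laid on them in single-point calculations. For this step the calculation gives a barrier of 22.3 kcal/mol in the gas phase and of 21.8 kcal/mol in a conductor-like polarizable continuum model of toluene; the shift with the change of medium is -0.5 kcal/mol. Across the 106 steps counted in this class, a median shift of -0.6 kcal/mol is found, and a span of -1.1 kcal/mol to -0.1 kcal/mol for eight of ten; this step is one of the counted; it lies within that span. If a further step of this class is in question, the estimate of the barrier in the conductor-like model of toluene is the value in the gas phase less 0.6 kcal/mol, plus or minus 0.5 kcal/mol (so far does the span reach from its median); the margin tells how well the one medium's barrier can stand in for the other's, nothing on the continuum model's accuracy; more than half of the median shift is margin here (0.5 kcal/mol of 0.6 kcal/mol): the direction carries to a further step, the size much less so. Carried out on this step, the rule gives 22.3 kcal/mol less 0.6 kcal/mol, that is 21.7 kcal/mol; in the conductor-like model of toluene the calculation finds 21.8 kcal/mol; the two lie 0.1 kcal/mol apart, inside the margin; had nothing been taken off, 0.5 kcal/mol would lie between the two.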